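`C[c:1]1[n:9][n:2](-c2cccc(-c3ccncc3)c2)[c:6](=O)[o:7]1`

Notes to self, from the drawing, with a methyl group on C1, an aryl ring on N2 and a carbonyl oxygen on C6: `C[c:1]1[n:9][n:2](-c2cccc(-c3ccncc3)c2)[c:6](=O)[o:7]1>>C[C:1]#[N+:9][N-:2]c1cccc(-c2ccncc2)c1.O=[C:6]=[O:7]`. As drawn, from left to right, this step is a loss of carbon dioxide from a 1,3,4-oxadiazol-2(3H)-one to a nitrile imine.

The reactant `C[c:1]1[n:9][n:2](-c2cccc(-c3ccncc3)c2)[c:6](=O)[o:7]1` has a five-membered ring made of C1, N9, N2, C6 and O7. Going round it: C1 is double-bonded to N9, N9 is single-bonded to N2, N2 is single-bonded to C6, C6 is single-bonded to O7, and O7 is single-bonded back to C1. C1 has three neighbours: N9, O7 and the methyl carbon. N2 also has three: N9, C6 and the aryl carbon. N9 and O7 each have just their two ring neighbours and carry no substituent. C6 has N2, O7 and the carbonyl oxygen, which is unlabelled and stays on C6 throughout. The aryl group on N2 is a benzene ring with a pyridine ring at its meta position, joined through the carbon opposite the pyridine nitrogen. No bond in either of these two rings changes in this step.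

Two ring bonds break, C1-O7 and N2-C6, and they cut the ring into two fragments: C6 and O7 with the carbonyl oxygen, and C1, N9 and N2 with the methyl and aryl groups. C6-O7 rises to a double bond, and C6 now bears two double bonds to oxygen in carbon dioxide. In the other product, C1 bears the methyl group and a new triple bond to N9, N9 bears a formal positive charge, and N2 bears the aryl ring and a formal negative charge.

The geometries come from B3LYP-D3(BJ)/def2-SVP; the barriers, electronic energies in the gas phase, count from the reactant at its lowest located minimum. From B3LYP/def2-SVP to B3LYP-D3(BJ)/def2-SVP this step's barrier goes from 53.7 kcal/mol to 53.8 kcal/mol: by +0.1 kcal/mol. The class's own record, 35 steps computed alike: a median move of +0.1 kcal/mol, eight of ten from -0.1 kcal/mol to +0.2 kcal/mol: this step lies inside that span. The class's median move, +0.1 kcal/mol, is small: what counts on a next step of this class computed alike is the allowance: the barrier at B3LYP/def2-SVP with the median added came within 0.2 kcal/mol of the barrier at B3LYP-D3(BJ)/def2-SVP in eight of ten or more of these steps. Tried on this step: 53.8 kcal/mol expected, 53.8 kcal/mol found at B3LYP-D3(BJ)/def2-SVP: off by 0.0 kcal/mol, inside the allowance.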